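Straight off the drawing, `CC(C)/[CH:4]=[CH:9]\[CH2:6][B:2](C)C>>CC(C)[C@@H:4]([B:2](C)C)[CH:9]=[CH2:6]`: an isopropyl group sits on C4, one hydrogen sits on C9, and two methyl groups sit on B2.

As drawn, from left to right, this step is a 1,3-borotropic shift of an allylboron compound.

The reactant is an uncharged open chain. Its carbon-carbon double bond lies between C4 and C9, and it is drawn cis: the isopropyl group on C4 and the methylene carbon C6 on C9 stand on the same side of that bond. C4 carries one hydrogen besides the isopropyl group. C6 carries two hydrogens and links C9 to boron. B2 has three bonds, one to C6 and one to each methyl group, and nothing else is attached to it. Boron therefore starts on a primary carbon, C6, whose one carbon neighbour is C9.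

Four atoms take part in the bond changes, and in the reactant they form the chain B2, C6, C9, C4. The carbon that receives boron, C4, bears the isopropyl group. The carbon that gives boron up, C6, bears hydrogens alone beyond its bonds to C9 and B2.

B2-C4 forms. B2-C6 breaks. C6-C9 rises to a double bond. C9-C4 drops to a single bond. One bond to boron is made and one is lost, and the two methyl groups on boron and the isopropyl group on carbon are spectators as drawn. No hydrogen changes its carbon in this step.

New in the product are a terminal vinyl group, with C6 as its methylene end, and a stereocentre at C4, drawn as one configuration. C4 now bears hydrogen, the isopropyl group, the vinyl group and the dimethylboryl group.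

Both barriers count from the reactant at its lowest located minimum, at B3LYP-D3(BJ)/def2-SVP, with geometries and harmonic frequencies of that level, as an ideal gas at 298.15 K and 1 atm; in this class one molecule passes through the saddle point. The Gibbs free energy of activation is the electronic barrier plus the changes in zero-point energy and thermal enthalpy, plus the entropy term, which is minus the temperature times the change in entropy. 17.5 kcal/mol in electronic energy, 21.5 kcal/mol in free energy: a correction of +4.0 kcal/mol. By itself the entropy term is +4.1 kcal/mol: on one molecule's way to the saddle point, translation and nearly all rotation stay as they were. 131 reactions counted for the class: a median correction of +2.8 kcal/mol, four in five between +1.4 kcal/mol and +4.1 kcal/mol; here it lies inside that range. Among these reactions a correction of +2.8 kcal/mol brought the electronic barrier to the one in free energy, within a margin of 1.4 kcal/mol, in at least four cases in five. This reaction's own sum, 20.3 kcal/mol, misses the computed 21.5 kcal/mol by 1.2 kcal/mol: inside the margin.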